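A: In `O=[C:9]1[CH2:1][C:6](Cl)=[C:4](c2ccccc2)[CH2:2][O:3]1` a chlorine sits on C6 and a phenyl group on C4, and these two ring carbons share the ring's double bond. C1 is a methylene group between C6 and the carbonyl carbon C9. C2 is a methylene group between C4 and the ring oxygen O3.

B: And the two sides of the step as drawn?

A: The step is `O=[C:9]1[CH2:1][C:6](Cl)=[C:4](c2ccccc2)[CH2:2][O:3]1>>O=[C:9]=[O:3].Cl[C:6](=[CH2:1])[C:4](c1ccccc1)=[CH2:2]`.

B: What does that ask of the bonds?

A: The step drawn here, read from left to right, is a retro-hetero-Diels-Alder loss of carbon dioxide from a 3,6-dihydro-2-pyranone to a diene.

A: C1-C9 breaks and C2-O3 breaks. O3-C9 rises to a double bond, which leaves C9 with two double bonds to oxygen in carbon dioxide. C1-C6 rises to a double bond, C4-C2 rises to a double bond, and C6-C4 drops to a single bond. The chlorine stays on C6 and the phenyl group stays on C4.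

B: What would one look for from the structures alone, with no calculation at hand?

A: The forecaster reasoned that six electrons would shift at once. One would then expect a single transition state with no intermediate.

B: Would anything in the ring single out one of the two bonds that break?

A: The forecaster thought C2-O3 would be the more polarized and more easily stretched bond. Positive character should build at C2 as that bond lengthens, and its allylic position should help there; the forecaster also expected help from the phenyl group on C4, probably mistakenly, since that group sits on the middle carbon of the allyl unit and cannot delocalize the charge. The forecaster expected the departing oxygen to hold negative charge. C1-C9 was thought to be less polar, and the chlorine-bearing carbon next to it should offer little help. The forecaster concluded that C2-O3 would change before C1-C9.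

B: And the cost of the climb?

A: The forecaster argued that two single bonds must stretch before the new bonds pay anything back. Phenyl conjugation into the emerging diene and a stable leaving molecule should lower the climb.

B: Where on the path would the saddle point sit?

A: The forecaster judged the electronic energy change to be roughly balanced, so the transition state should sit near the middle of the path.

B: Then let us walk the path itself. What do the energies and bond orders mean from here on?

A: Unless something else is named, an energy here is an electronic energy at B3LYP-D3(BJ)/def2-SVP in the gas phase, and a barrier is counted from the minimum at the reactant end of the path. By bond order is meant the Wiberg bond order in the IAO basis.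

B: Where does the transition state lie, and what do the two ring bonds look like there?

A: The transition state comes at 53% of the stretch of the path in which the bonds change. In the ring, at 53% of the stretch of the path in which the bonds change the electronic energy at B3LYP-D3(BJ)/def2-SVP in the gas phase is 40.3 kcal/mol above the minimum at the reactant end of the path, with C1-C9 at 1.77 Å (bond order 0.61), C2-O3 at 2.20 Å (0.27).

B: How high is that as a barrier?

A: The calculation gives a 40.3 kcal/mol barrier in electronic energy above the minimum at the reactant end of the path at B3LYP-D3(BJ)/def2-SVP in the gas phase. Right beside it stands a 45.6 kcal/mol barrier in electronic energy above the minimum at the reactant end of the path at ωB97M-V/def2-TZVP//B3LYP-D3(BJ)/def2-SVP in the gas phase. On the height, the blind forecast of 36.0 kcal/mol for the barrier in electronic energy above the minimum at the reactant end of the path at B3LYP-D3(BJ)/def2-SVP in the gas phase was 4.3 kcal/mol too low.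

B: And the place of the saddle point on the path?

A: The blind forecast that the transition state would be central holds: judged by how far the bond changes have come, the transition state is central.

B: Do the two bonds go together or one after the other?

A: At the transition state, C2-O3 is further along than C1-C9. Over the whole stretch, C2-O3 is half changed at 40% of the stretch of the path in which the bonds change, and C1-C9 is half changed at 61% of that stretch. For the sequence, the blind forecast that C2-O3 would change before C1-C9 along the path holds: along the path C2-O3 changes before C1-C9.

B: What of the profile as a whole?

A: The forecast that the path would run in one stage holds: the path has a single stage.

B: What is left of the two ring bonds further along?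

A: Now the same two bonds: at 98% of the stretch of the path in which the bonds change the electronic energy at B3LYP-D3(BJ)/def2-SVP in the gas phase is 19.6 kcal/mol above the minimum at the reactant end of the path, with C1-C9 at 2.35 Å (bond order 0.09), C2-O3 at 2.50 Å (0.02). At 98% of that stretch the path is not yet at its end: the energy there lies 19.7 kcal/mol above the minimum at the product end of the path. The calculation finds a reaction energy of -0.1 kcal/mol in electronic energy between the minima at the two ends of the path at B3LYP-D3(BJ)/def2-SVP in the gas phase.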